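`C/[CH:9]=[C:7](\CC#N)[O:3][B:2](C)C.[CH2:1]=[O:5]`

Three bonds have to be made or broken, C9-C1, B2-O5 and O3-B2, and their atoms carry these labels in the reaction as drawn: `C/[CH:9]=[C:7](\CC#N)[O:3][B:2](C)C.[CH2:1]=[O:5]>>C[C@H:9]([C:7](CC#N)=[O:3])[CH2:1][O:5][B:2](C)C`. As drawn, from left to right, this step is an aldol addition of a boron enolate to an aldehyde over a ring of six in which boron passes from the enolate's oxygen to the aldehyde's. On the left stands the enolate `C/[CH:9]=[C:7](\CC#N)[O:3][B:2](C)C`. Its double bond joins C9 to C7. C9 carries a methyl group and one hydrogen, while C7 carries O3 and a methylene group that ends in the cyano group. O3 is bonded to B2, and B2 has two methyl groups beside O3. Its partner is formaldehyde, `[CH2:1]=[O:5]`, with two hydrogens on C1 and a double bond from C1 to O5. On the right stands one molecule, `C[C@H:9]([C:7](CC#N)=[O:3])[CH2:1][O:5][B:2](C)C`. C9-C1 is the new carbon-carbon bond, joining the former alkene carbon C9 to the former carbonyl carbon C1. B2-O5 is the new bond at boron, and O3-B2 is lost. C7-O3 rises to a double bond, C9-C7 drops to a single bond, and O5-C1 drops to a single bond. C7 is now the carbonyl carbon of a ketone. C9 now carries four different substituents, namely hydrogen, the methyl group, C7 and C1, and is drawn with one defined configuration. C1 is now a methylene group bonded to C9 and O5. A reaction energy is the difference between the separate, relaxed molecules of the two sides; the geometries come from B3LYP-D3(BJ)/def2-SVP and stay the same at both levels; the comparison is of electronic energies in the gas phase. For this step the calculation gives a reaction energy of -34.4 kcal/mol at M06-2X/def2-TZVP and of -34.5 kcal/mol at ωB97M-V/def2-TZVP: the reaction energy shifts by -0.1 kcal/mol. Among the 54 steps counted for this class, shifts run from -1.0 kcal/mol to -0.2 kcal/mol in eight cases of ten, with a median of -0.7 kcal/mol; this step, one of those counted, lies over that span. As to a further step of the class, the reaction energy at ωB97M-V/def2-TZVP is estimated as the one at M06-2X/def2-TZVP less 0.7 kcal/mol; the margin is 0.5 kcal/mol, as far as that span reaches from the median; it is the shift's spread that the margin measures: how near either level comes to the true value is another matter. Applied to this step, the rule turns -34.4 kcal/mol into -35.1 kcal/mol (less 0.7 kcal/mol), against -34.5 kcal/mol at ωB97M-V/def2-TZVP; 0.6 kcal/mol apart, outside the margin.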